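How high is the barrier for this step, and what does its transition state look like?

Let us begin with the drawing and take it slowly: `[C@@H:8]1([C@H:5](C(F)(F)F)[O:6][C:4](C)=[O:1])CC[C@@H](C)N1c1ccc2c(c1)c(cc([nH]2)=O)C(F)(F)F>>C[C:4](=[O:6])[OH:1].c1cc(N2/[C:8](=[CH:5]/C(F)(F)F)CC[C@H]2C)cc2c1[nH]c(=O)cc2C(F)(F)F`. Read left to right, the step is a loss of acetic acid from an acetate.

Look at the groups on the reacting atoms. C5 carries a trifluoromethyl group, one hydrogen and the acetate oxygen O6. Its neighbour C8 is a ring carbon, bonded to the ring nitrogen and to H8. That nitrogen also carries a fused ring system. In the acetate, C4 holds a methyl group, O6 and the carbonyl oxygen O1.

Now the bonds. O1-H8 forms, while O6-C5 and C8-H8 break. C4-O1 falls to a single bond. C4-O6 becomes double, and so does C5-C8.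

Someone forecasting from the drawing would reason like this. The carbon losing O6 should take on cationic character. The trifluoromethyl group on C5 should discourage that charge and strengthen the bond to O6, which should raise the barrier. The lone pair of the nitrogen on C8 could push the other way by feeding the new double bond. The forecaster reasoned that the gas phase would offer nothing to stabilize charge separation. The forecaster concluded that the trifluoromethyl group would discourage early ionization, so proton transfer should be relatively advanced. The forecaster pictured H8 slightly nearer O1 than C8.

Take the transition state next. The optimised structure has 1.29 Å for O1-H8 and 1.93 Å for O6-C5 and 1.33 Å for C8-H8 at the saddle point. The guess of 1.27 Å for O1-H8 is 0.02 Å shorter than the calculated value. The forecast of 1.33 Å for C8-H8 is exactly the calculated value.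

For comparison, the reactant has C8-H8 measuring 1.09 Å at the path's start and O6-C5 measuring 1.43 Å in the path's first minimum. The acetic acid product has O1-H8 of length 0.98 Å in the path's last minimum.

How far has each bond changed at the transition state? Here the Wiberg bond orders are those of GFN2-xTB. Around H8, the calculation shows O1-H8 with a bond order of 0.39 in the transition structure and C8-H8 with a bond order of 0.41. At the carbon losing its oxygen, the structure shows O6-C5 with a bond order of 0.37. The acetate unit has C4-O1 with a bond order of 1.43 and C4-O6 with a bond order of 1.44. The carbon skeleton shows C5-C8 with a bond order of 1.33.

Now for the energy. Behind both geometries and energies stands OrbMol v2, a neural network potential. The potential mimics ωB97M-V in def2-TZVPD. A small network taught on like steps at the potential's target DFT level adjusted the electronic energies and left the geometries unchanged. Barriers count from the minimum at the start of the path, in gas-phase electronic energy. The climb to the transition state comes out as a 53.9 kcal/mol barrier. The blind guess of 50.0 kcal/mol for the barrier lies 3.9 kcal/mol under the calculated value. The barrier comes from a single starting conformer.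

Where does the step finish? The products come with a -3.9 kcal/mol reaction energy, from start to end of the path, with the products still together as one complex. The electronic energies include no zero-point energy, and a hydrogen moves in this step.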